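Which groups sit at the reacting atoms of `C[Si](C)(C)[C:3](=[CH2:9])[CH2:5][S@:8](C)=[O:2]>>C[Si](C)(C)[C:3]([CH2:9][O:2][S:8]C)=[CH2:5]`? C3 is the middle carbon of the allyl unit, and it carries a trimethylsilyl group and no hydrogen. C9 is a terminal methylene, joined to C3 by the double bond. C5 is a methylene joined to C3 by a single bond, and its other heavy neighbour is the sulfur S8. S8 bears a methyl group and the oxygen O2, and it is drawn with a defined configuration. Neither C5 nor C9 carries any substituent beyond these.

As drawn, from left to right, this step is a [2,3]-sigmatropic rearrangement of an allylic sulfoxide or selenoxide (the Mislow-Evans type).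

Which bonds are made and broken outright? C5-S8 breaks, and C9-O2 forms. The oxygen is thus the atom that reaches the other end of the allyl unit, while the sulfur parts from the carbon that held it.

What happens to the bonds between the remaining reacting atoms? C3-C5 rises to a double bond, C9-C3 drops to a single bond, and S8-O2 drops to a single bond. O2 stays attached to S8 throughout, and the methyl group stays on S8.

Which ring do the reacting atoms form? At the saddle point, C3, C5, S8, O2 and C9 form a ring of five atoms.

What is new in the product `[CH2:5]=[C:3]([CH2:9][O:2][S:8]C)[Si](C)(C)C`? C9 now bears oxygen, and C5 is now the terminal methylene. The trimethylsilyl group remains on C3, which is a carbon of the double bond. S8 carries no mark of configuration.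

The geometries come from B3LYP-D3(BJ)/def2-SVP; the barriers, electronic energies in the gas phase, count from the reactant at its lowest located minimum.

The barrier of this step: 16.0 kcal/mol at B3LYP-D3(BJ)/def2-SVP; 21.0 kcal/mol at B3LYP-D3(BJ)/def2-TZVP; the move, +5.0 kcal/mol.

That move has a median of +5.9 kcal/mol in its class (99 steps computed alike) and runs from +2.4 kcal/mol to +7.2 kcal/mol in eight of ten: this step lies inside that span.

For a next step of this class computed alike: add the class's median to the barrier at B3LYP-D3(BJ)/def2-SVP and allow for 3.5 kcal/mol: in eight of ten or more of these steps the sum lay that near the barrier at B3LYP-D3(BJ)/def2-TZVP.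

For this step the sum is 21.9 kcal/mol and the barrier at B3LYP-D3(BJ)/def2-TZVP 21.0 kcal/mol: 0.9 kcal/mol apart, within the allowance; without the median added the miss is 5.0 kcal/mol; this step is itself among the 99 steps counted.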